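At the reactant end of the path stand two molecules, and the step as drawn reads `FC(F)[C:1]#[CH:9].C[BH:6]C>>C[B:6](C)/[CH:9]=[CH:1]/C(F)F`. In the first, a carbon-carbon triple bond joins C1 to C9. C1 carries the difluoromethyl group, and C9 carries a hydrogen. In the second, B6 has three bonds: two to methyl groups and one to H6. The step drawn here, read from left to right, is a hydroboration of an alkyne by a free monomeric borane, boron and hydrogen adding to one side over four centres.

Reading the two sides against each other gives three drawn changes. C9-B6 forms, C1-H6 forms, and B6-H6 breaks. On the right, B6 keeps both methyl groups and is bonded to C9 in place of H6. C1 now holds the former H6 beside the difluoromethyl group, and C9 still holds its own hydrogen. C9-C1 is drawn triple on the left and double on the right. The four atoms named in the changing bonds are C9, B6, H6 and C1.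

Two conventions hold for all that comes. The bond orders are of Wiberg's kind, in the IAO basis. Throughout, energies are given in electronic energy at B3LYP-D3(BJ)/def2-SVP in the gas phase, unless something else is named, and a barrier is counted from the complex of the two partners.

The first thing to settle is a place. Where on the path does the transition state lie? The transition state comes at 22% of the stretch of the path in which the bonds change.

The labels to read at this place are C9-B6, C1-H6 and B6-H6. At 22% of the stretch of the path in which the bonds change the electronic energy at B3LYP-D3(BJ)/def2-SVP in the gas phase is 5.5 kcal/mol above the complex of the two partners, with C9-B6 at 1.92 Å (bond order 0.41), C1-H6 at 2.00 Å (0.06), B6-H6 at 1.23 Å (0.83).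

The next matter is height. How high is the barrier? The calculation gives a barrier of 5.5 kcal/mol in electronic energy above the complex of the two partners at B3LYP-D3(BJ)/def2-SVP in the gas phase. Beside it stands a barrier of 5.4 kcal/mol in electronic energy above the complex of the two partners at ωB97M-V/def2-TZVP//B3LYP-D3(BJ)/def2-SVP in the gas phase.

A further matter is the bonds themselves. How far have the changing bonds come at the transition state? Judged by how far the bond changes have come at the transition state, 20% on average (under 40% early, over 60% late), the transition state is early; the per cent of the stretch says where it lies on the way, which is another measure. Along the path the bonds change in one stage.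

What remains is the other side of the transition state. The atom to watch is H6, which passes from B6 to C1. The bond to watch with it is C9-B6. At 99% of the stretch of the path in which the bonds change the electronic energy at B3LYP-D3(BJ)/def2-SVP in the gas phase is 36.5 kcal/mol below the complex of the two partners, with C9-B6 at 1.58 Å (bond order 0.96), C1-H6 at 1.11 Å (0.89), B6-H6 at 2.13 Å (0.04). The point at 99% of that stretch is not the path's end: its energy stands 18.2 kcal/mol above the minimum at the product end of the path. The step has a reaction energy in electronic energy between the minima at the two ends of the path at B3LYP-D3(BJ)/def2-SVP in the gas phase that comes to -54.7 kcal/mol.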